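Put yourself where the forecaster stood. You can see the two structures, the bonds that change, the level of theory and the medium, and you know what is being asked; you cannot see any number of the calculation. Here is the reaction: `COC[C:10](=[O:3])[CH:6]=[C:8]=[O:7].C1C[C:1](=[O:9])C1>>COC[C:10]1=[CH:6][C:8](=[O:7])[O:9][C:1]2(CCC2)[O:3]1`. As drawn, from left to right, this step is a [4+2] cycloaddition of an alpha-oxoketene with a carbonyl compound to a 1,3-dioxin-4-one. Partner A is `COC[C:10](=[O:3])[CH:6]=[C:8]=[O:7]`, which bears O3, C6, O7, C8 and C10, and partner B is `[O:9]=[C:1]1CCC1`, which bears C1 and O9.

What can you read off the drawing? Partner A carries a methoxymethyl group on C10, and C10 bears the carbonyl oxygen O3. C10 is joined through C6 to the ketene carbon C8, which bears O7. Partner B is a four-membered ring with the carbonyl carbon C1 and its oxygen O9. Two bonds form, O3-C1 and C8-O9. C10-C6 rises to a double bond, O3-C10 drops to a single bond, C6-C8 drops to a single bond and C1-O9 drops to a single bond. The product is a six-membered ring that shares one carbon with the four-membered ring.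

What did the forecaster make of this? The forecaster reasoned that C8 was the most electrophilic site. It expected O9 to stand closer to C8 at the transition state than O3 to C1, because O3 should be a comparatively weak nucleophile and C1 would have to pyramidalize. The forecaster thought that the four-membered ring would prefer a tetrahedral C1. It reasoned that this should lower the barrier relative to an ordinary ketone and, mistakenly, that it should pull the transition state toward the product; by the Hammond postulate, favouring the product shifts a transition state toward the reactants. The forecaster argued that two new carbon-oxygen single bonds should give a strong drive. The forecaster guessed a barrier in enthalpy and a length for each forming bond. The forecaster expected a central transition state.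

So how high is the climb? Energies are given in enthalpy at ωB97M-V/def2-TZVP//B3LYP-D3(BJ)/def2-SVP in the gas phase, unless something else is named, and a barrier is counted from the separated molecules. The calculation gives a barrier of 4.9 kcal/mol in enthalpy above the separated molecules at ωB97M-V/def2-TZVP//B3LYP-D3(BJ)/def2-SVP in the gas phase. The blind forecast of 14.0 kcal/mol for the barrier in enthalpy above the separated molecules at ωB97M-V/def2-TZVP//B3LYP-D3(BJ)/def2-SVP in the gas phase was 9.1 kcal/mol too high.

What does reaching that point cost each partner? Partner A needs 18.4 kcal/mol of electronic energy to distort partner A into its transition-state shape at B3LYP-D3(BJ)/def2-SVP in the gas phase. Partner B needs 3.6 kcal/mol of electronic energy to distort partner B into its transition-state shape at B3LYP-D3(BJ)/def2-SVP in the gas phase. Opposite these stands an electronic interaction energy of -22.9 kcal/mol between the two distorted partners at the transition state at B3LYP-D3(BJ)/def2-SVP in the gas phase. Across the whole step, the calculation has a reaction energy of -23.3 kcal/mol in enthalpy between the separate, relaxed molecules of the two sides at ωB97M-V/def2-TZVP//B3LYP-D3(BJ)/def2-SVP in the gas phase.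

Now the saddle point itself. It has a single imaginary frequency of 186i cm-1, and the path runs in one stage. Where do the forming bonds stand there? The optimised structure has C8-O9 at 1.90 Å at the transition state. The forecast of 1.85 Å for C8-O9 was 0.05 Å too short, which counts as a hit. For the other new bond you find O3-C1 at 2.19 Å. The forecast of 2.15 Å for O3-C1 was 0.04 Å too short, which counts as a hit. The path ends with C8-O9 at 1.39 Å at the product end of the path and O3-C1 at 1.43 Å.

Charges and bond orders come next, and charges are IAO charges and bond orders are Wiberg bond orders in the IAO basis, at B3LYP-D3(BJ)/def2-SVP. Which orbital pair lies closer? The gap from the HOMO of partner B to the LUMO of partner A at B3LYP-D3(BJ)/def2-SVP, 5.1 eV, is smaller than the gap from the HOMO of partner A to the LUMO of partner B at B3LYP-D3(BJ)/def2-SVP, 6.1 eV. Partner A has taken up 0.14 e of charge at the transition state.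

How far have the forming bonds come? The transition state holds C8-O9 with a bond order of 0.33 at the transition state and O3-C1 with a bond order of 0.17. The chain of partner A carries C10-C6 with a bond order of 1.24, C6-C8 with a bond order of 1.41 and O3-C10 with a bond order of 1.60. The carbonyl of partner B and the ketene end of partner A have C1-O9 with a bond order of 1.63 and C8-O7 with a bond order of 2.00. C8-O9 stands at 34% of its change in bond order, and O3-C1 stands at 18% of its change in bond order. On average the two forming bonds stand at 26% of their change in bond order, with a synchronicity of 0.70 at the transition state. On the look of the saddle point: the blind forecast that the transition state would be central does not hold: the transition state is early.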